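The first reactant, `[CH2:4]=[N+:8]1CCC(=O)[N-:7]1`, is a five-membered ring. Two neighbouring nitrogens in this ring carry opposite formal charges. N7 bears the negative charge and is bonded to the ring carbonyl carbon. N8 bears the positive charge and holds the methylene carbon C4 by a double bond; its other carbon neighbour is a ring methylene group, and a second methylene group leads from there to the ring carbonyl carbon. The second reactant, `C[C:1](=[O:6])CC(F)F`, is a ketone. Its carbonyl carbon C1 carries a methyl group and a methylene group that in turn bears a difluoromethyl end, and its carbonyl oxygen is O6.

The reaction as drawn is `O=C1CC[N+:8](=[CH2:4])[N-:7]1.C[C:1](CC(F)F)=[O:6]>>C[C@@:1]1(CC(F)F)[N:7]2C(=O)CC[N:8]2[CH2:4][O:6]1`. As drawn, from left to right, this step is a 1,3-dipolar cycloaddition of an azomethine imine to a carbonyl group. C4 and O6 are the atoms of one new bond, N7 and C1 those of the other: C4-O6 forms and N7-C1 forms. C4-N8 drops to a single bond, and O6-C1 drops to a single bond. The product `C[C@:1]1(CC(F)F)[O:6][CH2:4][N:8]2CCC(=O)[N:7]21` is a bicycle of two five-membered rings that share a nitrogen-nitrogen bond. In it, C1 is bonded to O6, N7, the methyl group and the chain with the difluoromethyl end, and C4 stands between N8 and O6 as a methylene group.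

The setting, unless another is named: electronic energy, B3LYP-D3(BJ)/def2-SVP, the gas phase, with a barrier measured from the complex of the two partners. By bond order is meant the Wiberg bond order in the IAO basis. The pairs to look at along the path are C4 with O6 and N7 with C1. Once 2% of the stretch of the path in which the bonds change lies behind, the electronic energy at B3LYP-D3(BJ)/def2-SVP in the gas phase has come to 4.2 kcal/mol above the complex of the two partners; C4-O6 measures 2.55 Å (bond order 0.05), N7-C1 measures 2.45 Å (0.09).

How high is the barrier along this path? The calculation finds a barrier that comes to 17.3 kcal/mol above the complex of the two partners, in electronic energy at B3LYP-D3(BJ)/def2-SVP in the gas phase, and beside it stands a barrier that comes to 17.6 kcal/mol above the complex of the two partners, in electronic energy at ωB97M-V/def2-TZVP//B3LYP-D3(BJ)/def2-SVP in the gas phase. Where does the transition state lie? The transition state lies at 59% of the stretch of the path in which the bonds change. What separates C4 from O6 and N7 from C1 there? Once 59% of the stretch of the path in which the bonds change lies behind, the electronic energy at B3LYP-D3(BJ)/def2-SVP in the gas phase has come to 17.3 kcal/mol above the complex of the two partners; C4-O6 measures 1.92 Å (bond order 0.41), N7-C1 measures 1.94 Å (0.48). How far has bond formation come at that point? The two forming bonds have made 46% of their change in bond order at the transition state, on average: by that measure (under 40% early, over 60% late) it is central; where it lies on the way, in per cent of the stretch, is another measure. The path runs in one stage. In shape the transition state is exo: the methyl group on C1 points away from N8, the middle atom of the dipole.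

Past the transition state, C4, O6, N7 and C1 remain the atoms to look at. Once 98% of the stretch of the path in which the bonds change lies behind, the electronic energy at B3LYP-D3(BJ)/def2-SVP in the gas phase has come to 1.9 kcal/mol below the complex of the two partners; C4-O6 measures 1.46 Å (bond order 0.89), N7-C1 measures 1.58 Å (0.86). At 98% of that stretch the path is not yet at its end: the energy there lies 4.4 kcal/mol above the minimum at the product end of the path. The calculation gives a reaction energy of -6.3 kcal/mol between the minima at the two ends of the path, in electronic energy at B3LYP-D3(BJ)/def2-SVP in the gas phase.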